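Beside the reacting atoms of `C[C:5](=O)[CH2:4][CH:9]=O>>C[CH:5]=O.O=[C:9]=[CH2:4]` stand two carbonyl groups: C5 is a ketone carbon that bears a methyl group, C9 is an aldehyde carbon that bears H9, and the methylene carbon C4 links the two. The steps of one class all share one pattern of changing bonds between the same elements; in this step a carbon-hydrogen bond forms, a carbon-carbon bond breaks, a carbon-hydrogen bond breaks and a carbon-carbon single bond becomes a double bond; the members are steps that start from one molecule, taken from two public data sets and computed anew. Membership goes by the changing bonds and by which of them share an atom, not by what else the molecule bears; the largest member has 10 non-hydrogen atoms. The reactant `C[C:5](=O)[CH2:4][CH:9]=O` is one open chain of four carbon atoms, with an oxygen doubly bonded to C5 and another doubly bonded to C9. The hydrogen H9 passes from one carbonyl carbon to the other: the C9-H9 bond breaks and the C5-H9 bond forms. In the same step the C5-C4 bond breaks, and this divides the chain into two molecules. The C4-C9 bond rises to a double bond. At the saddle point H9, C5, C4 and C9 make up a ring of four atoms. The two products are acetaldehyde `C[CH:5]=O`, in which C5 is now an aldehyde carbon bearing the former H9, and ketene `[CH2:4]=[C:9]=O`, in which C9 is bonded to oxygen and to C4 alone, by a double bond to each. Electronic energies in the gas phase, barriers from the minimum at the reactant end of the path; both levels on geometries from B3LYP-D3(BJ)/def2-SVP. 70.2 kcal/mol at M06-2X/def2-TZVP, 70.5 kcal/mol at ωB97M-V/def2-TZVP: this step's barrier moves by +0.3 kcal/mol between the two. Eight of ten of the 309 steps of its class computed alike show a move between -1.6 kcal/mol and +1.3 kcal/mol, with a median of +0.2 kcal/mol: this step lies inside that span. From M06-2X/def2-TZVP to ωB97M-V/def2-TZVP the class hardly moves in the median, by +0.2 kcal/mol; a next step of this class computed alike is best given the allowance: 1.8 kcal/mol around its barrier at M06-2X/def2-TZVP with the median added, which held for eight of ten or more of the counted steps. 0.3 kcal/mol is this step's miss with nothing added, 0.1 kcal/mol its miss with the median added (70.2 kcal/mol gives 70.4 kcal/mol, against 70.5 kcal/mol at ωB97M-V/def2-TZVP); the second is within the allowance. This step is one of the 309 steps counted.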